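Start with the bonds: in `FC(F)(F)O[C:7]1=[CH:3][C@H:8]2CC[C@@H:9]1[C:1]2=[O:5]>>[O+:5]#[C-:1].FC(F)(F)O[C:7]1=[CH:9]CC[CH:8]=[CH:3]1` two bonds have to break, C8-C1 and C9-C1, and no pair of atoms that stood apart becomes bonded. What do those two bonds hold in place? Look at the reactant. It is a bicyclic ketone, and C1, with its oxygen O5, forms a one-atom bridge between the bridgehead carbons C8 and C9. Two further links join those bridgeheads: a chain of two methylene carbons, and the unit of C3 and C7, which carries the carbon-carbon double bond. So C1 closes two five-membered rings, one through C3 and C7 and one through the methylene carbons.

Are C8-C1 and C9-C1 alike? No. C8 is bonded to C3, which carries one hydrogen, while C9 is bonded to C7, which carries the trifluoromethoxy group.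

What leaves? C1 and O5 depart as carbon monoxide, so C1-O5 rises to a triple bond. What stays behind? A six-membered ring of C8, C3, C7, C9 and the two methylene carbons, a ring that the bridge spans in the reactant. And what becomes of the open valences at C8 and C9? Read the product: C8-C3 rises to a double bond, C7-C9 rises to a double bond, and C3-C7 drops to a single bond. The ring is now a cyclohexadiene with its two double bonds conjugated, and the trifluoromethoxy group stays on C7, an inner carbon of the diene.

How high is the saddle point between these structures?

Each number in a solvent rests on single points at the gas-phase geometries, in electronic energy at B3LYP-D3(BJ)/def2-SVP, and is set against the gas phase; the barrier is counted from the minimum at the reactant end of the path; up to 0.5 kcal/mol counts as about the same. For this extrusion of C1 and O5, the calculation finds a barrier of 32.8 kcal/mol in the gas phase. In acetonitrile the conductor-like model raises the barrier by 1.4 kcal/mol and SMD raises it by 2.4 kcal/mol. In toluene the conductor-like model raises the barrier by 0.7 kcal/mol and SMD raises it by 1.9 kcal/mol. Of the two solvents in the conductor-like model, acetonitrile gives the higher barrier, by 0.7 kcal/mol. The charges are IAO charges. The labelled atoms are C1, O5, C3, C7, C8 and C9 as drawn: at them C8-C1 and C9-C1 break, C1-O5 rises to a triple bond, C8-C3 and C7-C9 rise to double bonds, and C3-C7 drops to a single bond. The labelled atoms bear 0.43 e less charge, whatever its sign, at the transition state than at the reactant end of the path. Take 100 steps computed alike whose labelled atoms bear over 0.10 e less charge, signs aside, at the transition state: acetonitrile in the conductor-like model lowers the barrier in 31 of them, leaves it about the same in 36 and raises it in 33; this step is among the 33 with the higher barrier; in SMD acetonitrile raises this step's barrier.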